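What bonds have to be made and broken in this step, and what barrier does it have?

The bonds to make and break can be read from the drawn reaction, with labels on the reacting atoms: `COC(=O)C[S:6][O:4][CH2:5][C:9]#[CH:7]>>COC(=O)C[S@@:6]([CH:7]=[C:9]=[CH2:5])=[O:4]`. As drawn, from left to right, this step is a [2,3]-sigmatropic rearrangement of a propargylic sulfenate to an allenyl sulfoxide.

Comparing the two sides, C7-S6 forms and C5-O4 breaks. Those are the one bond made and the one bond broken. Now look at what each reacting atom carries in the reactant, `[CH:7]#[C:9][CH2:5][O:4][S:6]CC(=O)OC`. S6 is a sulfur with two single bonds: one to O4, the other to a methylene carbon that carries a methyl ester group. O4 links S6 to C5, a methylene carbon with two hydrogens. C5 is joined by a single bond to C9, which bears no hydrogen and is triply bonded to C7. C7 closes the chain with its one hydrogen. So the reacting atoms run S6, O4, C5, C9, C7 in an open chain, and the two ends of that run are the atoms that become bonded.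

At the saddle point these five reacting atoms form a ring of five atoms. Three other bonds keep their atoms and change their order. C7-C9 drops to a double bond, C9-C5 rises to a double bond, and O4-S6 rises to a double bond.

The product, `[CH2:5]=[C:9]=[CH:7][S@@:6](=[O:4])CC(=O)OC`, is new in two places: an allene with C9 at its centre and C5 as a terminal methylene, and a sulfoxide in which S6 bears O4, C7 and the methylene carbon of the ester side chain, drawn as a defined stereocentre. The methyl ester group takes part in no bond change.

Both barriers count from the reactant at its lowest located minimum, at B3LYP-D3(BJ)/def2-SVP in the gas phase, with geometries and harmonic frequencies of that level; in this class one molecule passes through the saddle point. The energy that vibrations keep at absolute zero, the zero-point energy, differs between starting point and saddle point: that difference is added. A correction of -1.3 kcal/mol leads from 20.7 kcal/mol in electronic energy to 19.4 kcal/mol with zero-point energy. Four in five of 66 counted reactions of the class show a correction from -1.8 kcal/mol to -1.3 kcal/mol, median -1.5 kcal/mol. Among these reactions a correction of -1.5 kcal/mol brought the electronic barrier to the one with zero-point energy, within a margin of 0.3 kcal/mol, in at least four cases in five. 20.7 kcal/mol less 1.5 kcal/mol leaves 19.2 kcal/mol; computed: 19.4 kcal/mol; the gap, 0.2 kcal/mol, lies inside the margin.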